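Which bonds have to be made and broken in `[CH3:5][OH:7].C[C@@H](Cl)[CH:6]=[O:9]>>[CH2:5]=[O:7].C[C@@H](Cl)[CH2:6][OH:9]`? The step drawn here, read from left to right, is an uncatalysed transfer of two hydrogens from an alcohol to a carbonyl group. You make H5-C6 and H7-O9, and you break H5-C5 and O7-H7. What is the alcohol? It is methanol, `[CH3:5][OH:7]`: its carbon C5 bears H5 and its oxygen O7 bears H7. And the carbonyl partner? It is the aldehyde `C[C@@H](Cl)[CH:6]=[O:9]`: C6 carries one hydrogen and is double-bonded to O9, and its neighbouring carbon carries a chlorine atom, a methyl group and a hydrogen. What is new in the products? C5-O7 rises to a double bond, which gives formaldehyde, `[CH2:5]=[O:7]`. C6-O9 drops to a single bond, and in the alcohol `C[C@@H](Cl)[CH2:6][OH:9]` C6 now bears the former H5 and O9 bears the former H7. In this class two molecules meet at the saddle point; level, geometries and harmonic frequencies: B3LYP-D3(BJ)/def2-SVP, gas phase; both barriers count from the separated molecules. Zero-point energy is what a molecule's vibrations keep at absolute zero; a barrier takes in its change from starting point to saddle point. With zero-point energy the barrier of this step reads 17.8 kcal/mol, in electronic energy 19.9 kcal/mol: they differ by the correction, -2.1 kcal/mol. Counted over 131 of the class's steps, the correction has a median of -2.4 kcal/mol; the middle four fifths reach from -2.9 kcal/mol to -2.0 kcal/mol; the step told here lies inside that range. To estimate a further step of this class, take 2.4 kcal/mol off its electronic barrier and expect to be within 0.5 kcal/mol, as for at least four in five counted steps. What the median correction gives here, 17.5 kcal/mol, misses the computed 17.8 kcal/mol by 0.3 kcal/mol: inside the margin. With the geometries unchanged, a better level, ωB97M-V/def2-TZVP, gives this step an electronic barrier of 28.5 kcal/mol.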